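A student asks: when `C[N-][N+]#CC(F)(F)F` meets `CC#CCC`, which alkyne carbon bonds to which end of the first molecule, and what does each way round involve?

Start with the drawing, and put the atom labels on it. The first partner is `C[N-:7][N+:6]#[C:1]C(F)(F)F`. Read along its chain of three heavy atoms: C1 carries the trifluoromethyl group and is joined by a triple bond to N6, and N6 is joined to N7, which carries a methyl group. N6 has the formal positive charge and N7 the formal negative one. The two ends of this chain, C1 and N7, are the atoms that can take up new bonds. The second partner is `CC[C:4]#[C:5]C`, a short alkyne: C4 bears an ethyl group and C5 bears a methyl group. Those two groups are all that distinguishes one alkyne carbon from the other.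

Now the fork. Each end of the chain needs an alkyne carbon, and there are two ways to pair them. Path 1 is `C[N-:7][N+:6]#[C:1]C(F)(F)F.CC[C:4]#[C:5]C>>CC[c:4]1[n:7](C)[n:6][c:1](C(F)(F)F)[c:5]1C`, where the new bonds are C1-C5 and N7-C4. The ethyl-bearing carbon ends up beside the methylated nitrogen. Path 2 is `C[N-:7][N+:6]#[C:1]C(F)(F)F.CC[C:4]#[C:5]C>>CC[c:4]1[c:1](C(F)(F)F)[n:6][n:7](C)[c:5]1C`, where the new bonds are C1-C4 and N7-C5. Here the ethyl-bearing carbon ends up beside the carbon with the trifluoromethyl group. Each product is a pyrazole, a ring of five atoms, and the two differ only in where the ethyl and methyl groups stand.

What should one expect before any calculation? The forecaster reasoned that methyl and ethyl are weak donors of the same kind. It expected the orbital coefficients at the two alkyne carbons to be almost equal. The forecaster judged that the pull of the trifluoromethyl group would be felt about equally by both alkyne carbons. It thought that swapping a methyl for an ethyl one atom away from the forming bond should change very little. The forecaster concluded that the two barriers would be essentially the same.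

Unless something else is named, an energy here is an electronic energy at ωB97M-V/def2-TZVP on geometries from B3LYP-D3(BJ)/def2-SVP in the gas phase, and a barrier is counted from the separated molecules. The blind forecast that the two barriers would come out about the same holds: the barrier in electronic energy above the separated molecules at ωB97M-V/def2-TZVP//B3LYP-D3(BJ)/def2-SVP in the gas phase on path 2, 10.0 kcal/mol, and that on path 1, 10.2 kcal/mol, are about the same.

Let us look at the two saddle points, where the reacting atoms form a ring of five atoms on either path. Bond orders are Wiberg bond orders in the IAO basis and charges are IAO charges, at B3LYP-D3(BJ)/def2-SVP. Path 1 shows 2.34 Å for C1-C5 and 2.49 Å for N7-C4 at the transition state of path 1, and C1-C5 and N7-C4 are about equally far along at the transition state of path 1. Path 2 has 2.33 Å for C1-C4 and 2.51 Å for N7-C5 at the transition state of path 2, and C1-C4 and N7-C5 are about equally far along at the transition state of path 2. The transition state is early in both paths.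

Next, the charges. The two paths are about the same in the charge on C1 and the charge on N7, all at the transition state. On the alkyne side, path 1 has C5 with a charge of -0.07 e at the transition state of path 1 and C4 with a charge of -0.04 e. Path 2 has C4 with a charge of -0.07 e at the transition state of path 2 and C5 with a charge of -0.04 e.

Back to your question of which way round. Set side by side, the barrier in electronic energy above the separated molecules at ωB97M-V/def2-TZVP//B3LYP-D3(BJ)/def2-SVP in the gas phase of path 1 and that of path 2 lie 0.2 kcal/mol apart, which counts as about the same. As for naming one of them, path 2 and path 1 lie too close to name a winner.

Two comparisons remain. For the two pyrazoles, the reaction energy in electronic energy between the separate, relaxed molecules of the two sides at ωB97M-V/def2-TZVP//B3LYP-D3(BJ)/def2-SVP in the gas phase on path 2, -116.3 kcal/mol, and that on path 1, -115.8 kcal/mol, are about the same. Finally, with the method that supplied the geometries, the barrier in electronic energy above the separated molecules at B3LYP-D3(BJ)/def2-SVP in the gas phase on path 2, 5.0 kcal/mol, and that on path 1, 5.3 kcal/mol, are about the same.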